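The forecaster pictured a shift of the methoxy group from the ester carbon across to the imine nitrogen. The starting molecule is `[H]/[N:4]=[CH:8]\[C:5](=O)[O:7]C` and the product is `C[O:7][NH:4][CH:8]=[C:5]=O`. As drawn, the oxygen O7 carries a methyl group in both structures; only its other partner changes.

Which bonds have to change? C5-O7 breaks, and O7-N4 forms. C8-N4 drops to a single bond, and C5-C8 rises to a double bond. The reacting atoms C5, C8, N4 and O7 close a ring of four atoms at the transition state.

What did this suggest for the height of the barrier? The forecaster reasoned that the lone pairs on the migrating oxygen could assist the shift. It reasoned that this help would keep the cost below that of a shift without such assistance. The forecaster held that the tight four-membered arrangement would push the cost up again. It thought that a strong bond of the ester would have to be stretched while only a weak bond between nitrogen and oxygen would come in return. The forecaster judged that the product would lie above the starting ester in energy, and it expected this climb to add to the barrier.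

Where along the path should the saddle point sit? The forecaster inferred from the expected climb that the transition state would be late. It pictured a saddle point that would look like the ketene side.

What would that mean for the two distances? The forecaster expected the breaking bond to be stretched beyond its ester value. It expected the forming bond to be closer to its final length than the breaking bond would be to its original one.

Now the geometry from the calculation. The ester starts with a C5-O7 distance of 1.34 Å at the reactant end of the path. The saddle point shows O7-N4 at 1.95 Å and C5-O7 at 2.17 Å at the transition state. The finished bond appears as an O7-N4 distance of 1.44 Å at the product end of the path.

How far have the bonds changed by then? A word on the measures comes ahead of the answer: the charges are IAO charges and the bond orders are of Wiberg's kind, in the IAO basis, at B3LYP-D3(BJ)/def2-SVP. The calculation gives a bond order of 0.29 for C5-O7 at the transition state and a bond order of 0.50 for O7-N4. In terms of progress, C5-O7 stands at 75% of its change in bond order, and O7-N4 stands at 53% of its change in bond order. On the sequence, along the path O7-N4 lags behind C5-O7. The two bonds of the carbon and nitrogen backbone show a bond order of 1.43 for C8-N4 at the transition state and a bond order of 1.34 for C5-C8. As for the shape of the path, the path has a single stage.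

What happens to the charge on the migrating oxygen? The calculation gives a charge of -0.33 e on O7 at the reactant end of the path. At the saddle point it gives a charge of -0.46 e on O7 at the transition state.

How high is the saddle point? The convention comes before the figure: unless something else is named, an energy here is an electronic energy at ωB97M-V/def2-TZVP on geometries from B3LYP-D3(BJ)/def2-SVP in the gas phase, and a barrier is counted from the minimum at the reactant end of the path. The calculation gives a barrier of 97.1 kcal/mol in electronic energy above the minimum at the reactant end of the path at ωB97M-V/def2-TZVP//B3LYP-D3(BJ)/def2-SVP in the gas phase. For the whole step it gives a reaction energy of 62.4 kcal/mol in electronic energy between the minima at the two ends of the path at ωB97M-V/def2-TZVP//B3LYP-D3(BJ)/def2-SVP in the gas phase. Does the choice of functional matter on this geometry? The calculation finds that on this one geometry the barrier in electronic energy above the minimum at the reactant end of the path in the gas phase comes to 91.4 kcal/mol at B3LYP-D3(BJ)/def2-SVP, 102.0 kcal/mol at M06-2X/def2-TZVP and 97.1 kcal/mol at ωB97M-V/def2-TZVP.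

The verdicts can now be taken one at a time. On the position of the saddle point, the blind forecast that the transition state would be late holds: the saddle point is late. On the forming bond, the blind forecast of 1.80 Å for O7-N4 at the transition state came out 0.15 Å too short, which counts as a hit. On the breaking bond, the forecast of 1.90 Å for C5-O7 came out 0.27 Å too short. On the height, the blind forecast of 47.0 kcal/mol for the barrier in electronic energy above the minimum at the reactant end of the path at ωB97M-V/def2-TZVP//B3LYP-D3(BJ)/def2-SVP in the gas phase came out 50.1 kcal/mol too low.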